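`CC(C)/[CH:1]=[S+:2]/[O-:4].NC(=O)[CH:5]=[CH2:6]>>CC(C)[C@H:1]1[S:2][O:4][CH2:6][C@@H:5]1C(N)=O`

`CC(C)/[CH:1]=[S+:2]/[O-:4].O=C[CH:5]=[CH2:6]>>CC(C)[C@H:1]1[S:2][O:4][CH2:6][C@@H:5]1C=O`

The two reactions shown share their class: either one, taken from left to right as drawn, is a 1,3-dipolar cycloaddition of a sulfine (a thiocarbonyl oxide) to an alkene.

Both reactions share one left-hand partner, the sulfine `CC(C)/[CH:1]=[S+:2]/[O-:4]`, and one set of bond changes. In that sulfine, C1 bears an isopropyl group and a double bond to S2; S2 carries a formal positive charge and is joined to O4, which carries a formal negative charge. The other left-hand molecule is a terminal alkene with its double bond between C5 and C6, C6 being a methylene end: `[CH2:6]=[CH:5]C(N)=O` in the carbamoyl member, `[CH2:6]=[CH:5]C=O` in the formyl member. On the right-hand side each member has one molecule, `CC(C)[C@H:1]1[S:2][O:4][CH2:6][C@@H:5]1C(N)=O` for the carbamoyl member and `CC(C)[C@H:1]1[S:2][O:4][CH2:6][C@@H:5]1C=O` for the formyl member, a neutral five-membered ring running C1, S2, O4, C6, C5 and back to C1. Two bonds are new there, C1-C5 and O4-C6. C1-S2 drops to a single bond, C5-C6 drops to a single bond, and the formal charges on S2 and O4 are gone. The one group changed from member to member is the substituent on C5: a carbamoyl group in the carbamoyl member, a formyl group in the formyl member. On both sides of each reaction it stands directly on C5, an atom whose bonds change, and in the product that atom is a ring carbon bonded to both C1 and C6.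

Either member's reaction energy is a difference between the separate, relaxed molecules of the two sides: right-hand side less left-hand side; reactants and products keep the structures optimised at B3LYP-D3(BJ)/def2-SVP, at whichever level their energy is computed; a difference of 1.0 kcal/mol or less is too close to call; above that, the lower reaction energy is the more negative or less positive one; the four reaction energies are electronic energies, computed for the gas phase. The carbamoyl member's reaction energy at B3LYP-D3(BJ)/def2-SVP amounts to -46.4 kcal/mol, the formyl member's to -40.5 kcal/mol; the carbamoyl member's reaction energy is the lower of the two, by 5.9 kcal/mol. The reaction energies at B3LYP-D3(BJ)/def2-TZVP are -27.3 kcal/mol (the carbamoyl member) and -22.9 kcal/mol (the formyl member); the difference comes to 4.4 kcal/mol, and the lower value belongs to the carbamoyl member. The formyl member's reaction energy less the carbamoyl member's equals the energy of an exchange on paper, in which the formyl member's reaction runs forwards and the carbamoyl member's backwards. The step from B3LYP-D3(BJ)/def2-SVP to B3LYP-D3(BJ)/def2-TZVP changes the reaction energy of the carbamoyl member by +19.1 kcal/mol and that of the formyl member by +17.6 kcal/mol: the difference goes from +5.9 kcal/mol to +4.4 kcal/mol, a change of 1.5 kcal/mol. In this class, where 480 pairs of 376 reactions are counted, the median sizes are 18.3 kcal/mol for the shift of a reaction energy and 0.6 kcal/mol for the change of a difference; in eight pairs out of ten the change stays at 1.5 kcal/mol or less; for the 374 pairs that can be ranked at B3LYP-D3(BJ)/def2-SVP, the ranking at B3LYP-D3(BJ)/def2-TZVP is the same in 329, reversed in 2 and too close to call in 43; that count includes this pair. Looking ahead to the next pair of this class, the difference at B3LYP-D3(BJ)/def2-SVP is kept as the estimate at B3LYP-D3(BJ)/def2-TZVP, with 1.5 kcal/mol either way covering eight cases out of ten; the lower member stays the lower in 329 of 374 pairs that can be ranked; the 0.6 kcal/mol of a difference compares with 18.3 kcal/mol for a reaction energy on its own: at least double; what is measured is the change of level, not the error of either level. Held against that rule, this pair's difference changes by 1.5 kcal/mol, within the rule's 1.5 kcal/mol; at B3LYP-D3(BJ)/def2-SVP as at B3LYP-D3(BJ)/def2-TZVP, the lower reaction energy belongs to the carbamoyl member.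

How often such an estimate holds was counted on some computed cases of the class; for further cases it may hold less often.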